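On seeing `N#CC[C:2]([CH2:1][O:6][CH:4]=[CH2:3])=[CH2:8]` beside `N#CC[C:2](=[CH2:1])[CH2:8][CH2:3][CH:4]=[O:6]`, the forecaster thought of a shift within a ring of six reacting atoms in a chair. The drawn structures say what has to happen. C3-C8 forms. O6-C1 breaks. C4-O6 rises to a double bond and so does C1-C2. C3-C4 drops to a single bond, and C2-C8 drops to a single bond as well.

What has to be known to place a barrier without a computer? The forecaster reasoned that only one substituent stands on a reacting atom, the cyanomethyl group on C2. It reasoned that a saturated carbon there would have weak contact with the developing partial bonds. The forecaster thought that the remaining effects of the group should roughly cancel, so that the barrier should lie close to that of the unsubstituted parent ether.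

What of the geometry? The forecaster pictured the carbon-oxygen bond stretched past a single bond, while it pictured the new carbon-carbon bond as still long. It argued that carbon-carbon bonds would be the longer kind anyway and that bond making would trail. The forecaster judged both partial bonds to be roughly midway and expected the reaction to release some energy, so it concluded that the transition state would be central.

Now to the calculation, geometry before energy. How long is the new bond at the saddle point? The optimised structure has C3-C8 measuring 2.33 Å at the transition state, against C3-C8 measuring 1.55 Å at the product end of the path. The blind forecast of 2.25 Å for C3-C8 at the transition state is 0.08 Å shorter than the calculated value and counts as a hit.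

And the bond that has to go? It starts with O6-C1 measuring 1.42 Å at the reactant end of the path, and the saddle point shows O6-C1 measuring 1.90 Å at the transition state. On this second distance, the forecast of 1.95 Å for O6-C1 is 0.05 Å longer than the calculated value and counts as a hit.

Is this a true saddle point for the motion in question? The structure carries a single imaginary frequency of 469i cm-1; of the stretching of the two forming and breaking bonds in the imaginary mode, C3-C8 makes up 45%, and of the stretching of the two forming and breaking bonds in the imaginary mode, O6-C1 makes up 55%.

Lengths alone do not say how far a bond has come, and for that a measure has to be agreed: by bond order is meant the Wiberg bond order in the IAO basis, by charge the IAO charge, at B3LYP-D3(BJ)/def2-SVP. By this measure the calculation finds a bond order of 0.32 for C3-C8 at the transition state and a bond order of 0.45 for O6-C1. In terms of progress, C3-C8 stands at 33% of its change in bond order, while O6-C1 stands at 52% of its change in bond order. For the pair, the two forming and breaking bonds have made 42% of their change in bond order on average. Where on the path does that place the saddle point? The blind forecast that the transition state would be central holds: the saddle point is central.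

Does charge move with the bonds? Oxygen carries a charge of -0.34 e on O6 at the reactant end of the path and a charge of -0.41 e on O6 at the transition state. Its departing partner has a charge of -0.04 e on C1 at the reactant end of the path and a charge of -0.13 e on C1 at the transition state.

Energy remains, and it needs its convention stated: what follows is free energy (harmonic, 1 M) at ωB97M-V/def2-TZVP on geometries from B3LYP-D3(BJ)/def2-SVP in the gas phase wherever nothing else is named, with each barrier counted from the reactant at its lowest located minimum. What does the product side offer? The computed balance is a reaction energy in free energy (harmonic, 1 M) between the separate, relaxed molecules of the two sides at ωB97M-V/def2-TZVP//B3LYP-D3(BJ)/def2-SVP in the gas phase that comes to -16.9 kcal/mol. How high is the climb to the chair? It comes out as a 32.8 kcal/mol barrier in free energy (harmonic, 1 M) above the reactant at its lowest located minimum at ωB97M-V/def2-TZVP//B3LYP-D3(BJ)/def2-SVP in the gas phase. Set against that number, the blind forecast of 29.0 kcal/mol for the barrier in free energy (harmonic, 1 M) above the reactant at its lowest located minimum at ωB97M-V/def2-TZVP//B3LYP-D3(BJ)/def2-SVP in the gas phase lies 3.8 kcal/mol under the calculated value.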